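Student: How high is the barrier for losing dihydrogen from this molecule, and how does the number depend on the level that is quoted with it?

Tutor: Let us begin with the structure, `N/[C:4](=[CH:6]/[NH:1]N)[CH3:5]`. C4 carries an amino group and the methyl carbon C5, and it is doubly bonded to C6. C6 is bonded to N1, and N1 bears a hydrogen, H1, as well as a second amino group. H5 is one of the hydrogens on C5. The products are `[CH2:5]=[C:4](N)/[CH:6]=[N:1]/N` and `[H][H]`, so we can read the bond changes straight from the drawings. The hydrogen molecule is made of H1 and H5: H1-H5 forms, while C5-H5 breaks and N1-H1 breaks. The carbon and nitrogen chain has to adjust to the loss of the two hydrogens. C5-C4 rises to a double bond, C4-C6 drops to a single bond, and N1-C6 rises to a double bond. Count the atoms involved: H1, N1, C6, C4, C5 and H5. At the saddle point these reacting atoms form a ring of six atoms.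

Now to your question about energies, which needs a convention. In what I say next, the level is B3LYP-D3(BJ)/def2-SVP in the gas phase and the energies are given in electronic energy, unless something else is named; a barrier is counted from the minimum at the reactant end of the path. The saddle point and the minima on both sides were optimised at that level, and every other level is a single point on those geometries. What does the geometry's own level give for the climb? The calculation gives a barrier of 52.3 kcal/mol in electronic energy above the minimum at the reactant end of the path at B3LYP-D3(BJ)/def2-SVP in the gas phase. And where does the path end? The calculation finds a reaction energy of 19.4 kcal/mol in electronic energy between the minima at the two ends of the path at B3LYP-D3(BJ)/def2-SVP in the gas phase.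

What part of that barrier belongs to the dispersion term? Here at B3LYP-D3(BJ)/def2-SVP, in electronic energy, the D3(BJ) dispersion term lowers the barrier, counted from the minimum at the reactant end of the path, by 1.9 kcal/mol. The calculation then gives a barrier of 54.2 kcal/mol in electronic energy above the minimum at the reactant end of the path at B3LYP/def2-SVP//B3LYP-D3(BJ)/def2-SVP in the gas phase.

What happens with another functional and another basis set? For this saddle point, going from B3LYP-D3(BJ)/def2-SVP to M06-2X/def2-TZVP//B3LYP-D3(BJ)/def2-SVP, in electronic energy in the gas phase, raises the barrier, counted from the minimum at the reactant end of the path, by 8.9 kcal/mol. The calculation puts the step at a barrier of 61.3 kcal/mol in electronic energy above the minimum at the reactant end of the path at M06-2X/def2-TZVP//B3LYP-D3(BJ)/def2-SVP in the gas phase, and beside it stands a reaction energy of 22.4 kcal/mol in electronic energy between the minima at the two ends of the path at M06-2X/def2-TZVP//B3LYP-D3(BJ)/def2-SVP in the gas phase.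

And the remaining functional, with that same basis set? In this case going from B3LYP-D3(BJ)/def2-SVP to ωB97M-V/def2-TZVP//B3LYP-D3(BJ)/def2-SVP, in electronic energy in the gas phase, raises the barrier, counted from the minimum at the reactant end of the path, by 8.8 kcal/mol. The calculation gives a barrier of 61.1 kcal/mol in electronic energy above the minimum at the reactant end of the path at ωB97M-V/def2-TZVP//B3LYP-D3(BJ)/def2-SVP in the gas phase. For the two ends of the path it gives a reaction energy of 22.8 kcal/mol in electronic energy between the minima at the two ends of the path at ωB97M-V/def2-TZVP//B3LYP-D3(BJ)/def2-SVP in the gas phase.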